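A: Start from the drawn reactant, `C=[C:5]=[N+:1]=[C:4](N)[C-:9](C)C`. C9 carries the formal negative charge and two methyl groups. Its neighbour C4 bears an amino group and is drawn doubly bonded to N1, the atom with the formal positive charge. N1 is in turn drawn doubly bonded to C5, and C5 carries a terminal methylene group.

B: And the product?

A: `C=[C:5]1[N:1]=[C:4](N)[C:9]1(C)C`. C9 is now bonded to C5, so a ring closes. The new bond is C9-C5. The formal charges are gone, C9 keeps both methyl groups, C4 keeps the amino group, and the methylene group stays outside the ring on C5.

B: What about the bonds along the chain?

A: N1-C5 drops to a single bond as drawn. The other two bonds of the chain are drawn alike on both sides, and I give them no word.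

B: And the saddle point?

A: There the reacting atoms C9, C4, N1 and C5 form a ring of four atoms.

B: One bond forms and nothing breaks. How high is the barrier, and how does the number depend on the level named beside it? Which convention do you use?

A: For everything that comes next, the level is B3LYP-D3(BJ)/def2-SVP in the gas phase and the energies are given in electronic energy, unless something else is named; a barrier is counted from the minimum at the reactant end of the path.

B: Then the barrier, level by level.

A: For the ring closure, with the saddle point and the minima on both sides kept as optimised at B3LYP-D3(BJ)/def2-SVP, the barrier in electronic energy above the minimum at the reactant end of the path in the gas phase comes to 29.7 kcal/mol at B3LYP-D3(BJ)/def2-SVP, 31.0 kcal/mol at M06-2X/def2-TZVP and 28.8 kcal/mol at ωB97M-V/def2-TZVP.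

B: What of the energy of the closed product against the open chain?

A: The geometry's own level yields a -10.8 kcal/mol reaction energy in electronic energy between the minima at the two ends of the path at B3LYP-D3(BJ)/def2-SVP in the gas phase. The next level in the row returns a -12.2 kcal/mol reaction energy in electronic energy between the minima at the two ends of the path at M06-2X/def2-TZVP//B3LYP-D3(BJ)/def2-SVP in the gas phase. The third one has a -15.4 kcal/mol reaction energy in electronic energy between the minima at the two ends of the path at ωB97M-V/def2-TZVP//B3LYP-D3(BJ)/def2-SVP in the gas phase.

B: Back to the barrier. What are the shifts against the geometry's own level, in the same order?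

A: To begin with, in electronic energy in the gas phase, the change from B3LYP-D3(BJ)/def2-SVP to M06-2X/def2-TZVP//B3LYP-D3(BJ)/def2-SVP raises the barrier, counted from the minimum at the reactant end of the path, by 1.3 kcal/mol.

B: And the other one?

A: Here, in electronic energy in the gas phase, the change from B3LYP-D3(BJ)/def2-SVP to ωB97M-V/def2-TZVP//B3LYP-D3(BJ)/def2-SVP moves the barrier, counted from the minimum at the reactant end of the path, by 0.9 kcal/mol, which counts as about the same.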